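Start from the drawing, with what sits on and next to the reacting atoms: `O=[C:6]1[CH2:5]/[C:3](=C\c2ccncc2)[O:2]1>>O=[C:6]=[O:2].C(c1ccncc1)=[C:3]=[CH2:5]`. As drawn, from left to right, this step is a loss of carbon dioxide from a 4-alkylidene beta-lactone to an allene. The reactant is a four-membered ring of C6, C5, C3 and O2, with O2 as its one ring oxygen. C6 is a carbonyl carbon: it bears a doubly bonded oxygen outside the ring and is joined to C5 and O2. C5 is a methylene between C6 and C3. C3 bears no hydrogen; outside the ring it has a double bond to an alkene carbon with one hydrogen, and that carbon holds a pyridine ring through the ring position para to the nitrogen. The product side has two molecules. One is carbon dioxide, `O=[C:6]=[O:2]`, built from C6, its carbonyl oxygen and O2. The other is the allene `[CH2:5]=[C:3]=Cc1ccncc1`, with C3 as its central carbon, C5 as a terminal methylene and the pyridine-bearing carbon at the other end. Gone on this side are C5-C6 and O2-C3. C5-C3 rises to a double bond, and C6-O2 rises to a double bond. The two levels differ in how the energy is computed, not in the structures: the geometries are those of B3LYP-D3(BJ)/def2-SVP; by reaction energy is meant the difference between the separate, relaxed molecules of the two sides; all energies are electronic energies in the gas phase. For this step the calculation gives a reaction energy of -3.0 kcal/mol at B3LYP/def2-SVP and of 0.2 kcal/mol at B3LYP-D3(BJ)/def2-SVP; that is a shift of +3.2 kcal/mol; so the reaction energy changes sign with the level. For this class (60 counted steps), the shift has its median at +3.3 kcal/mol; +2.9 kcal/mol to +4.5 kcal/mol holds eight of ten; this step, one of those counted, lies inside that span. With a further step of this class in hand, add 3.3 kcal/mol to the value at B3LYP/def2-SVP, and the result estimates that step's reaction energy at B3LYP-D3(BJ)/def2-SVP, usually to within 1.2 kcal/mol (how far that span reaches from its median); such a margin covers the move from one level to the other and says nothing of the error left at the second. For this step the rule yields -3.0 kcal/mol plus 3.3 kcal/mol, that is 0.3 kcal/mol, against 0.2 kcal/mol at B3LYP-D3(BJ)/def2-SVP; the two values lie 0.1 kcal/mol apart, inside the margin.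

How often such an estimate holds was counted on some computed cases of the class; for further cases it may hold less often.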